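Start with the frontier orbitals of the two molecules in `CC[C:8]#[CH:9].C1CO[BH:3]O1>>CC/[CH:8]=[CH:9]/[B:3]1OCCO1`: partner A is `[CH:9]#[C:8]CC`, which bears C8 and C9, and partner B is `[BH:3]1OCCO1`, which bears H3 and B3. Partner A brings the HOMO of partner A at -7.3 eV at B3LYP-D3(BJ)/def2-SVP and the LUMO of partner A at 1.0 eV at B3LYP-D3(BJ)/def2-SVP. Partner B brings the HOMO of partner B at -7.8 eV at B3LYP-D3(BJ)/def2-SVP and the LUMO of partner B at 0.8 eV at B3LYP-D3(BJ)/def2-SVP. Which filled orbital faces which empty one across the pair? Set side by side, the gap from the HOMO of partner A to the LUMO of partner B at B3LYP-D3(BJ)/def2-SVP, 8.1 eV, is smaller than the gap from the HOMO of partner B to the LUMO of partner A at B3LYP-D3(BJ)/def2-SVP, 8.8 eV.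

As drawn, from left to right, this step is a hydroboration of an alkyne by a free monomeric borane, boron and hydrogen adding to one side over four centres.

Now the drawing. In partner A, C9 is the terminal carbon of the triple bond and carries one hydrogen, while C8 is the inner carbon and carries the ethyl group. Partner B is a five-membered ring of one boron, two oxygens and two carbons. B3 sits between the two ring oxygens and carries H3. Two bonds form, C9-B3 and C8-H3, and one breaks, B3-H3. C9-C8 is drawn triple on the left and double on the right. Boron ends up on the terminal carbon, and the hydrogen on the inner one. Several questions are open. How long are these bonds at the top of the climb? How far has each one moved? Where between the two ends does that point lie? And what does the passage cost?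

The bond orders are of Wiberg's kind, in the IAO basis and the charges are IAO charges, at B3LYP-D3(BJ)/def2-SVP. The saddle point shows lengths of 1.74 Å for C9-B3 and 1.71 Å for C8-H3 and 1.27 Å for B3-H3 at the transition state. On the left of the path, the bond that breaks starts with B3-H3 at 1.20 Å at the reactant end of the path. On the right, the two new bonds finish with C9-B3 at 1.55 Å at the product end of the path and C8-H3 at 1.10 Å.

How far has each bond moved in terms of bond order? The transition state has C9-B3 with a bond order of 0.56 at the transition state, C8-H3 with a bond order of 0.17 and B3-H3 with a bond order of 0.66. C9-B3 has covered 55% of the way to its product bond order, and C8-H3 has covered 18% of the way to its product bond order. B3-H3 has covered 30% of the way to its product bond order. Comparing the bonds, at the transition state, C8-H3 is less advanced than C9-B3, and at the transition state, B3-H3 is less advanced than C9-B3. On average the three forming and breaking bonds stand at 34% of their change in bond order at the transition state, and this is an early transition state. The calculation also reports a synchronicity of 0.70 at the transition state, and the path runs in one stage.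

Which partner gives electrons at that point? Partner A has given up 0.25 e of charge at the transition state, and partner B has taken up 0.25 e of charge at the transition state.

How high is the pass? Unless something else is named, an energy here is a free energy (harmonic, 1 M) at PBE0-D3(BJ)/def2-TZVP on geometries from B3LYP-D3(BJ)/def2-SVP in the gas phase and a barrier is counted from the complex of the two partners. The calculation arrives at a 34.0 kcal/mol barrier in free energy (harmonic, 1 M) above the complex of the two partners at PBE0-D3(BJ)/def2-TZVP//B3LYP-D3(BJ)/def2-SVP in the gas phase.

Where does the step end? It closes with a reaction energy that comes to -43.5 kcal/mol in free energy (harmonic, 1 M) between the minima at the two ends of the path at PBE0-D3(BJ)/def2-TZVP//B3LYP-D3(BJ)/def2-SVP in the gas phase.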